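In `CC(C)(C)[C:1]([N-:3][N+:7]#[C:8]C)=[C:4](C)[CH3:9]>>CC(C)(C)/[C:1](=[N:3]/[N:7]=[CH:8]/C)[C:4](C)=[CH2:9]`, the bond to be made is H9-C8 and the bond to be broken is H9-C9. The step drawn here, read from left to right, is a [1,6] shift of hydrogen from a methyl group, cis to the dipole on the far carbon of the vinyl group, to the nitrile carbon of an N-vinyl nitrile imine, giving an azine. This shift is one of two rival steps of this nitrile imine, and this calculation does not show it to beat the other, ring closure to a 4H-pyrazole. The reactant `C[C:8]#[N+:7][N-:3][C:1](=[C:4](C)[CH3:9])C(C)(C)C` carries a formal negative charge on N3 and a formal positive charge on N7. N3 is bonded to C1 and to N7, and N7 is joined to C8 by a triple bond. C8 bears a methyl group and no hydrogen. C1 bears a tert-butyl group and is joined to C4 by a double bond. C4 carries two methyl groups, and one of them is C9 with its three hydrogens, H9 among them. C9 and C8 stand at the two ends of a chain of six atoms: C9, C4, C1, N3, N7, C8. H9 passes from C9 to C8 across this chain. The product `[CH2:9]=[C:4](C)/[C:1](=[N:3]\[N:7]=[CH:8]\C)C(C)(C)C` is a neutral azine with no formal charges, and its C8 bears the former H9 and a methyl group. C9 is a methylene end in the product. C9-C4 rises to a double bond, and C4-C1 drops to a single bond. C1-N3 rises to a double bond. N7-C8, a triple bond in the reactant, is a double bond in the product. Each reaction energy is taken between the reactant and the product, each at its lowest located minimum; the two levels differ in how the energy is computed, not in the structures: the geometries are those of B3LYP-D3(BJ)/def2-SVP; the energies are electronic, in the gas phase. The reaction energy of this step is -29.0 kcal/mol at B3LYP-D3(BJ)/def2-SVP, -30.6 kcal/mol at B3LYP-D3(BJ)/def2-TZVP; that is a shift of -1.6 kcal/mol. Among the 99 steps counted for this class, shifts run from -1.9 kcal/mol to -0.7 kcal/mol in eight cases of ten, with a median of -1.4 kcal/mol; this step, one of those counted, lies inside that span. For a further step in this class, the class's rule gives that step's reaction energy at B3LYP-D3(BJ)/def2-TZVP as the one at B3LYP-D3(BJ)/def2-SVP less 1.4 kcal/mol, with a margin of 0.7 kcal/mol, that span's farthest reach from its median; what the margin covers is the shift's spread among the counted steps, not the error of either level. Worked on this step, -29.0 kcal/mol less 1.4 kcal/mol makes -30.4 kcal/mol; the value computed at B3LYP-D3(BJ)/def2-TZVP is -30.6 kcal/mol; the difference, 0.2 kcal/mol, is inside the margin; without the median shift the two values lie 1.6 kcal/mol apart.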